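The bonds to be made and broken carry their atom labels on the drawn reaction: `NCC=[CH2:4].O=[C:3]=[NH:1]>>NC/C=[CH:4]/[C:3](=O)[NH2:1]`. A class here gathers steps in which the same bonds change; in this step a carbon-carbon bond forms, a hydrogen-nitrogen bond forms, a carbon-hydrogen bond breaks and a carbon-nitrogen double bond becomes a single bond; its fellow members are steps that start from two molecules, from a public data set, recomputed here. In the steps of one class the same bonds change and the same ones share an atom; the members have at most 10 non-hydrogen atoms. One molecule, `[CH2:4]=CCN`, is allylamine: a chain of three carbons with an amino group on its saturated end and a terminal double bond at the other. C4 is the methylene end of that double bond; it bears two hydrogens, one of them H4, and its partner in the double bond bears one hydrogen and the aminomethyl group. The other molecule, `[NH:1]=[C:3]=O`, is isocyanic acid. C3 is its central carbon, with two double bonds, one to oxygen and one to N1, and it bears no hydrogen; N1 bears a single hydrogen. C3-C4 forms, joining the two molecules by a new carbon-carbon bond. C4-H4 breaks and N1-H4 forms, which places H4 on nitrogen. C3-N1 drops to a single bond. At the saddle point, C3, C4, H4 and N1 make up a ring of four reacting atoms. What is new in the product, `NC/C=[CH:4]/[C:3]([NH2:1])=O`, is its primary amide group: C3 now bears oxygen, N1 and C4, N1 bears two hydrogens, and C4 bears one hydrogen, with C3 and the aminomethyl group trans across the double bond. The two barriers are taken from the separated molecules; one level serves throughout, B3LYP-D3(BJ)/def2-SVP in the gas phase, for geometries and harmonic frequencies too; in this class two molecules meet at the saddle point. A barrier with zero-point energy is the electronic barrier plus the change in the energy that vibrations retain at absolute zero. This step's barrier goes from 52.9 kcal/mol in electronic energy to 52.5 kcal/mol with zero-point energy: by -0.4 kcal/mol. 75 steps counted for the class: a median correction of -1.8 kcal/mol, four in five between -2.5 kcal/mol and -0.5 kcal/mol; this step's correction lies over that range. A margin of 1.3 kcal/mol around the electronic barrier less 1.8 kcal/mol took in at least four in five of these steps: keep it for a further step. Checked on this step itself: 51.1 kcal/mol from the rule, 52.5 kcal/mol from the calculation, a distance of 1.4 kcal/mol, outside the margin.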